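`Clc1ccccc1[C:9]#[N+:6][O-:4].C1[CH:1]=[CH:3]1`

Start with the groups on the atoms that will react. C9 carries an aromatic ring, and that ring has a chlorine on the carbon next to the one attached to C9. C9 is joined by a triple bond to N6, which bears a formal plus charge, and N6 is bonded to O4, which bears a formal minus charge. O4 has no other group on it, and N6 has none either. The whole molecule is `Clc1ccccc1[C:9]#[N+:6][O-:4]`.

The second molecule, `C1[CH:1]=[CH:3]1`, is a ring of three carbons with one double bond, between C1 and C3. Each of these two carbons carries one hydrogen and no other substituent. The third ring atom is a methylene carbon joined to both of them.

The overall change is `Clc1ccccc1[C:9]#[N+:6][O-:4].C1[CH:1]=[CH:3]1>>Clc1ccccc1[C:9]1=[N:6][O:4][C@H:3]2C[C@@H:1]12`. Two bonds form in this step: C9-C1 forms at one end of the chain, and O4-C3 forms at the other. C9-N6 drops to a double bond, and C1-C3 drops to a single bond. Neither molecule loses an atom, and the formal charges on N6 and O4 are gone from the drawing of the product.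

That product is `Clc1ccccc1[C:9]1=[N:6][O:4][C@H:3]2C[C@@H:1]12`. Its new ring has five atoms: C9, N6, O4, C3 and C1. The oxygen and the nitrogen stand next to each other in that ring. The aromatic ring stays on C9, now a member of the new ring, and the chlorine stays on its original carbon of the aromatic ring. The methylene carbon still bridges C1 and C3, which keeps the three-membered ring in place, and it shares those two carbons with the new ring. Each of them keeps its hydrogen, and both are drawn with a defined configuration.

As drawn, this reaction is a 1,3-dipolar cycloaddition of a nitrile oxide to an alkene; a card of that class is counted over 54 such reactions that we have computed ourselves, each with a path that joins its two ends; all of them pair a nitrile oxide with a cyclopropene. The level is ωB97M-V/def2-TZVP//B3LYP-D3(BJ)/def2-SVP in the gas phase, the energies are electronic, and a barrier counts from the separated molecules. The card's median barrier is 9.7 kcal/mol, and eight of ten of its barriers lie between 8.6 kcal/mol and 12.7 kcal/mol. As an estimate for a member left out, the median of the others has a mean absolute error of 1.4 kcal/mol; for 70% of the members it lies within two kcal/mol. The card's estimate for this reaction, made without it, comes to 9.7 kcal/mol. The calculation gives a barrier of 9.7 kcal/mol. This barrier lies inside the span in which eight of ten of the card's barriers lie. The estimate came out exactly right, to the tenth; the card's mean error is 1.4 kcal/mol. At the saddle point, for C9-C1 the card's middle eight tenths run from 2.26 Å to 2.31 Å, the card's estimate is 2.28 Å, the calculated length 2.26 Å; for O4-C3 the card's middle eight tenths run from 2.35 Å to 2.52 Å, the card's estimate is 2.43 Å, the calculated length 2.41 Å. Judged by how far the bond changes have come, the transition state is early.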